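What happens in this ring, bond by bond, and what barrier does the step have?

Start with the groups on and next to the reacting atoms, as drawn here: `CC(=O)OC[C:5]1=[N:3][C@H:1](C)[CH2:6]1>>CC(=O)OC[C:5](/[N:3]=[CH:1]/C)=[CH2:6]`. The step drawn here, read from left to right, is a four-electron ring opening of a 1-azetine.

The reactant holds one four-membered ring, and the ester group stands outside it. Going round the ring, the atoms are C1, N3, C5 and C6. C5 is the carbon with the double bond to N3, and it also carries an acetoxymethyl group: a methylene joined through oxygen to the acetyl carbon. That methylene stands directly on C5, and the ester oxygen is one atom further out. C1 is the stereocentre of the drawing: it bears one hydrogen and one methyl group, and its single bonds run to N3 and C6. C6 is a ring methylene, joined by single bonds to C1 and C5. N3 bears no hydrogen and no substituent, only its two ring bonds.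

Count the atoms on both sides of the arrow and they are the same, so one molecule simply rearranges. The ester group is drawn alike on both sides: its carbonyl, its oxygen and its methyl group take no part in the bond changes.

Now the bonds. C1-C6 breaks, and it is the one bond lost outright. C6-C5 rises to a double bond. N3-C1 rises to a double bond. C5-N3 drops to a single bond.

The product is open-chain, with no ring left: C6 is now a terminal methylene on C5, which keeps the acetoxymethyl group, and C1 bears its hydrogen and methyl group with the stereocentre gone.

Counted from the reactant at its lowest located minimum; in this class one molecule passes through the saddle point; all at B3LYP-D3(BJ)/def2-SVP, geometries and harmonic frequencies too, as an ideal gas at 298.15 K and 1 atm. Added here are the changes in zero-point energy and thermal enthalpy and the entropy term, which is minus the temperature times the change in entropy. This reaction's barrier: 31.6 kcal/mol in electronic energy, 29.0 kcal/mol in free energy; the correction is -2.6 kcal/mol. The entropy term alone comes to -0.7 kcal/mol: a single molecule keeps its translation and nearly all its rotation on the way to the saddle point. Four in five of 329 counted reactions of the class show a correction from -2.4 kcal/mol to -1.1 kcal/mol, median -1.6 kcal/mol; here it lies under that range. Among these reactions a correction of -1.6 kcal/mol brought the electronic barrier to the one in free energy, within a margin of 0.8 kcal/mol, in at least four cases in five. What the median correction gives here, 30.0 kcal/mol, misses the computed 29.0 kcal/mol by 1.0 kcal/mol: outside the margin.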